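The forecaster had before it the two drawn structures, the list of bonds that change, and the level and medium of the calculation; it had no geometry of the saddle point and no energy. The reactant is `C=CCC(N)C(C)N`, with labels `C[CH:6](C(N)C[CH:3]=[CH2:1])[NH2:9]`, and the product is `[H]/[N:9]=[C:6](\C)C(N)C[CH2:3][CH3:1]`. Read off the drawings, two hydrogen atoms change places within one molecule. C6-H6 breaks and C3-H6 forms. N9-H9 breaks and C1-H9 forms. C6-N9, drawn single in the reactant, rises to a double bond in the product, and C3-C1 drops to a single bond. The six reacting atoms C6, H6, C3, C1, H9 and N9 make up a ring at the transition state.

The forecaster reasoned that both hydrogens would shift in a single transition state with no ionic intermediate. It reasoned that the barrier would reflect the cost of partly breaking two strong bonds to hydrogen while their replacements were only partly made. The forecaster thought the methyl group on C6 and the neighbouring amino group would help a little. It expected no polar assistance from the terminal alkene, and it expected the tether between the two reacting ends to add to the cost. The forecaster concluded that the barrier would be that of a neutral double hydrogen transfer. On the look of the transition state, the forecaster assumed that saturating the alkene should release more than the imine consumes, and it expected a central transition state on that ground. The forecaster pictured N9-H9 as stretched beyond its normal length but not broken, and it expected C1-H9 to be longer than a finished bond of its kind.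

The geometry comes before the energies. At the saddle point the calculation gives 1.28 Å for C3-H6 and 1.54 Å for C1-H9 and 1.48 Å for C6-H6 and 1.20 Å for N9-H9 at the transition state. Of the two forming bonds, C3-H6 at the transition state, 1.28 Å, is shorter than C1-H9, 1.54 Å. For what follows, the charges are IAO charges and the bond orders are of Wiberg's kind, in the IAO basis, at B3LYP-D3(BJ)/def2-SVP on the data set's geometries. On the two forming bonds in these terms: the bond order of C3-H6 at the transition state, 0.58, is larger than that of C1-H9, 0.33. On the two breaking bonds: the bond order of N9-H9 at the transition state, 0.59, is larger than that of C6-H6, 0.34. The calculation also gives C6-N9 with a bond order of 1.35 at the transition state and C3-C1 with a bond order of 1.30. Expressed as shares of the change, C3-H6 stands at 61% of its change in bond order, and C6-H6 stands at 63% of its change in bond order. For the hydrogen between nitrogen and carbon, N9-H9 stands at 36% of its change in bond order, and C1-H9 stands at 35% of its change in bond order. Comparing the two transfers, at the transition state, C3-H6 is further along than C1-H9, and C6-H6 is further along than N9-H9 at the transition state. Within the transfer of H9, at the transition state, N9-H9 and C1-H9 are about equally far along. Over the whole set, on average the four forming and breaking bonds stand at 49% of their change in bond order at the transition state, and the calculation assigns a synchronicity of 0.82 at the transition state. The charges the calculation gives include 0.20 e on H9 at the transition state and -0.43 e on C1.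

The question of height needs a convention: energies are given in electronic energy at B3LYP-D3/TZVP in the gas phase, unless something else is named, and a barrier is counted from the reactant as the data set optimised it on its own. The saddle point and the energies, at B3LYP-D3/TZVP, come from the RGD1 data set, which assigned the saddle point to this reaction with a trained classifier and reports no path followed from it at a DFT level; ours, on the data set's geometries, are the bond orders and charges, at B3LYP-D3(BJ)/def2-SVP. What is shown, then, is one saddle point and the two sides as that sentence describes them. For the forward direction the calculation gives a barrier in electronic energy at B3LYP-D3/TZVP in the gas phase (above the reactant as the data set optimised it on its own) that comes to 54.8 kcal/mol. Between the two sides it gives a reaction energy of -10.5 kcal/mol in electronic energy at B3LYP-D3/TZVP in the gas phase (between the molecules of the two sides, each as the data set optimised it on its own). For the back reaction it gives a 65.4 kcal/mol reverse barrier in electronic energy at B3LYP-D3/TZVP in the gas phase (above the product as the data set optimised it on its own).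

The verdicts can now be set down item by item. On the barrier: the blind forecast of 45.0 kcal/mol for the barrier in electronic energy at B3LYP-D3/TZVP in the gas phase (above the reactant as the data set optimised it on its own) was 9.8 kcal/mol too low. On the position of the transition state: the blind forecast that the transition state would be central holds: the transition state is central. On the forming bond to H9: the blind forecast of 1.40 Å for C1-H9 at the transition state was 0.14 Å too short, which counts as a hit. On the breaking bond to H9: the forecast of 1.30 Å for N9-H9 was 0.10 Å too long, which counts as a hit.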